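`C[N+:7]([C-:4](F)[CH:2]=[CH2:3])=[CH2:8]>>C[N:7]1[C:4](F)=[CH:2][CH2:3][CH2:8]1`

`C[N+:7]([C-:4](c1ccccc1F)[CH:2]=[CH2:3])=[CH2:8]>>C[N:7]1[C:4](c2ccccc2F)=[CH:2][CH2:3][CH2:8]1`

The two reactions drawn here belong to one class: read from left to right, each is a 1,5-electrocyclisation of a C-vinyl azomethine ylide.

The fluoro member carries a fluorine atom on C4, and the 2-fluorophenyl member carries a 2-fluorophenyl group on that same atom; everything else in the two drawings is identical. Each reactant is an open chain of five atoms, C3, C2, C4, N7 and C8, with a terminal methylene at C3 doubly bonded to C2 and a second methylene at C8 doubly bonded to N7. N7 bears a methyl group and the formal positive charge, and C4 bears the formal negative charge. Both members undergo the same bond changes as drawn. The two chain ends join: C8-C3 forms, and a ring closes. No bond breaks. C2-C3 drops to a single bond, N7-C8 drops to a single bond, and C4-C2 rises to a double bond. The changed group stands on C4, the middle atom of the chain. C4 is an end of C4-C2 and neither end of C8-C3: it stands two bonds from C3 through C2 and two bonds from C8 through N7. In the 2-fluorophenyl member, one carbon of the benzene ring is attached to C4, and the fluorine stands on the neighbouring ring carbon. Each product is a neutral five-membered ring of N7, C4, C2, C3 and C8, with the methyl group on N7 and the varied group on C4.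

One set of geometries, from B3LYP-D3(BJ)/def2-SVP, serves both kinds of energy, and the harmonic frequencies come from there too; at 1.0 kcal/mol or less a gap counts as too close to call; for either member a barrier is the height above the reactant at its lowest located minimum; every barrier below is computed at B3LYP-D3(BJ)/def2-SVP in the gas phase; the free energies are for 298.15 K, each molecule taken as an ideal gas at 1 atm.

The barriers in electronic energy are 10.3 kcal/mol for the fluoro member and 12.0 kcal/mol for the 2-fluorophenyl member, a gap of 1.7 kcal/mol with the fluoro member as the lower.

In free energy, the fluoro member has a barrier of 10.4 kcal/mol and the 2-fluorophenyl member one of 11.7 kcal/mol, a gap of 1.3 kcal/mol with the fluoro member as the lower.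

With the change of the kind of energy the fluoro member's barrier moves by +0.1 kcal/mol and the 2-fluorophenyl member's by -0.3 kcal/mol; taken as the 2-fluorophenyl member's barrier less the fluoro member's, the gap is +1.7 kcal/mol in electronic energy and +1.3 kcal/mol in free energy, a move of 0.4 kcal/mol.

Over 141 counted pairs, made of 99 reactions of this class, the same change of the kind of energy moves a barrier by 0.3 kcal/mol in the median and a pair's gap by 0.3 kcal/mol, sizes without sign; eight of ten gaps move by 0.5 kcal/mol or less; of the 72 pairs whose gap is called in electronic energy, the order in free energy is the same in 69, the reverse in none and too close to call in 3; this pair is among those counted.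

As for a further pair of this class, take the gap in electronic energy as the estimate of the gap in free energy, usually to within 0.5 kcal/mol; a barrier by itself moves by 0.3 kcal/mol in the median, no further than a gap (0.3 kcal/mol); how true the harmonic treatment is lies outside these numbers.

This pair's gap moves by 0.4 kcal/mol, within the allowance of 0.5 kcal/mol; the pair's order holds: the fluoro member has the lower barrier in electronic energy and in free energy.

How often such an estimate holds was counted on some computed cases of the class; for further cases it may hold less often.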